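Which groups sit on the reacting atoms? In the ketone `COC[C:7](c1ccc(C#N)cc1)=[O:4]`, the carbonyl carbon C7 has three neighbours: the oxygen O4, the methylene carbon of a methoxymethyl group, and a benzene ring that carries a cyano group para to C7. The other partner, `[BH3-:2][NH3+:9]`, is a boron joined to a nitrogen. B2 carries three hydrogens, among them H2, and N9 carries three, among them H9. As drawn, B2 bears a formal negative charge and N9 a formal positive one.

What does the step do to these atoms? The step is drawn as `[BH3-:2][NH3+:9].COC[C:7](c1ccc(C#N)cc1)=[O:4]>>[BH2:2][NH2:9].COC[C@H:7](c1ccc(C#N)cc1)[OH:4]`. H2 leaves B2 and ends on C7, while H9 leaves N9 and ends on O4. Two bonds form, H2-C7 and H9-O4, and two break, B2-H2 and H9-N9, all in the same step. C7-O4 drops to a single bond.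

What stands on each side once the step is complete? The ketone has become the alcohol `COC[C@@H:7]([OH:4])c1ccc(C#N)cc1`. C7 now bears four different groups: the former H2, the hydroxyl oxygen O4, the methoxymethyl group and the ring, so C7 is a stereocentre, drawn with one configuration. The cyano group and the ether oxygen carry no labels, and their bonds are drawn alike on both sides. The boron partner has become `[BH2:2][NH2:9]`, in which B2 and N9 each keep two hydrogens and bear no formal charge.

No structure was relaxed in a solvent: each number there rests on single points at the gas-phase geometries and is set against the gas phase; energies are electronic, at B3LYP-D3(BJ)/def2-SVP, the barrier counted from the complex of the two partners; 0.5 kcal/mol or less counts as about the same. The calculation finds a barrier of 11.4 kcal/mol in the gas phase for this step.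

For acetonitrile, the conductor-like model raises the barrier by 1.9 kcal/mol; SMD raises it by 3.3 kcal/mol. For toluene, the conductor-like model raises the barrier by 1.0 kcal/mol; SMD raises it by 1.6 kcal/mol. Acetonitrile leaves the barrier 0.9 kcal/mol above where toluene leaves it, both in the conductor-like model.

Charges are IAO charges. The named atoms are the boron B2, the nitrogen N9, the hydrogens H2 and H9, the carbonyl carbon C7 and the oxygen O4, and at them B2-H2 and H9-N9 break, H2-C7 and H9-O4 form, and C7-O4 drops to a single bond. The named atoms bear 0.11 e less charge, whatever its sign, at the transition state than at the reactant end of the path. Of every 100 steps computed alike whose named atoms bear over 0.10 e less charge, signs aside, at the transition state, acetonitrile in the conductor-like model lowers the barrier in 31, leaves it about the same in 35 and raises it in 34: this step is one of the 34 with the higher barrier; in SMD acetonitrile raises this step's barrier.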